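`c1(c(-c2ccc(F)cc2)c[nH]c2ccnc(Nc3ccc(c(F)c3)Oc3[cH:2][c:1]([NH:7][C:3]([C:6](O)(C)C)=[O:5])ncc3)c12)=O`

Start with the rings: a pyridine ring carries the amide nitrogen N7 on C1, and the ring carbon beside C2 holds an oxygen bridge to a fluorinated benzene ring. An amino link joins that benzene ring to a pyridine fused with a pyridone, and the pyridone bears a fluorophenyl group. Here is the molecule: `c1(c(-c2ccc(F)cc2)c[nH]c2ccnc(Nc3ccc(c(F)c3)Oc3[cH:2][c:1]([NH:7][C:3]([C:6](O)(C)C)=[O:5])ncc3)c12)=O` The moving part is C3-N7, which joins the carbonyl carbon C3 to N7; C3 also holds C6, with its hydroxyl and pair of methyl groups, and N7 holds H7. The motion is a turn about the carbon-nitrogen bond in an N-aryl amide. You asked what it takes to make that turn. A neural network potential named OrbMol v2 supplied both energies and geometries.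

The forecaster, given the drawing, the kind of step and a note on the starting form but no number, read the outset as the unusual form of this secondary amide, with H7 beside O5 and the pyridyl ring pressed against the bulky carbon C6. The finish looked like the normal arrangement, where the ring could lie flat with the amide and its C2 hydrogen could touch O5 softly, and the forecaster placed it clearly lower. That gap was trimmed because a hydrogen bond from the hydroxyl to the ring nitrogen might partly offset the crowding at the outset. For the barrier, the forecaster began from an ordinary secondary amide in the gas phase and reduced that value, as the electron-poor ring competed for the lone pair on N7, crowding destabilised the planar form, and the climb began from the higher form. Any hydrogen bond lost on twisting added a little back. At the top, the lone pair was judged to stop feeding the carbonyl, which left C3-N7 almost a single bond and N7 pyramidal, and the aryl group was judged unable to shorten that bond.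

The zero is the starting minimum, with gas-phase electronic energy, except where stated. The turn climbs a barrier of 7.5 kcal/mol in electronic energy, or a barrier of 6.6 kcal/mol in free energy (298 K, one atmosphere, low modes after Grimme). The path was followed from one initial conformer. The profile also holds a return barrier of 16.4 kcal/mol in electronic energy. The end lies 8.9 kcal/mol below the start in electronic energy. In free energy at 298 K the end lies at -9.0 kcal/mol against the start. The side of O5 is held by H7 at the outset and by C1 at the finish. At the top H7 and C1 straddle the carbonyl plane and lean toward O5. The torsion angle O5-C3-N7-H7 reads 72° at the top, against about -10° at the outset and about 180° at the finish. The torsion O5-C3-N7-C1 moves from about -165° through -62° at the top to about 0°. C3-N7 reads 1.45 Å at the top, against 1.37 Å at the outset and 1.36 Å at the finish. The total of the bond angles around N7 is 354° at the outset, about 345° at the top and 360° at the finish. Only one of the two paths over the top was calculated. At the top C3-C6 is 1.52 Å; it is 1.54 Å at the outset and 1.54 Å at the finish. At the outset C3-O5 is 1.22 Å, at the top 1.20 Å, at the finish 1.22 Å. A turn about N7-C1 comes with the motion. The departure from flat about N7-C1 is about 85° at the outset, about 25° at the top and about 0° at the finish. OrbMol v2 was fitted to ωB97M-V/def2-TZVPD.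

Against the forecast, for the barrier in electronic energy the guess stood at 13.0 kcal/mol, 5.5 kcal/mol too high. The guess of -4.0 kcal/mol for end minus start in electronic energy was 4.9 kcal/mol too high. For the axis at the transition state the forecast came to 1.44 Å, 0.01 Å too short.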